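`Clc1cccc([C:2]([CH:3]=[C:5]=[O:6])=[O:10])c1.[CH:9]#[CH:7]`

Read off the structures as drawn, C2 carries a chlorophenyl ring, with the chlorine meta to the point of attachment, and is doubly bonded to the oxygen O10; next to it stands C3, which bears one hydrogen and links C2 to C5, and C5 bears O6: `Clc1cccc([C:2]([CH:3]=[C:5]=[O:6])=[O:10])c1.[CH:9]#[CH:7]>>Clc1cccc(-[c:2]2[cH:3][c:5](=[O:6])[cH:7][cH:9][o:10]2)c1`. The step drawn here, read from left to right, is a [4+2] cycloaddition of an alpha-oxoketene with an alkyne to a 4H-pyran-4-one.

The first molecule holds a chain of four heavy atoms, O10, C2, C3 and C5, with double bonds at O10-C2 and at C3-C5. C5 has a second double bond, to O6: it is the ketene carbon, and C2 is the ketone carbon. The chlorophenyl ring takes part in none of the changes as drawn. The second molecule is acetylene, two carbons, C9 and C7, joined by a triple bond, each bearing one hydrogen and no substituent. Neither molecule carries a formal charge.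

Two bonds form, and both run between the two molecules. O10-C9 forms between the ketone oxygen and one alkyne carbon, and C5-C7 forms between the ketene carbon and the other alkyne carbon. Within the chain, O10-C2 drops to a single bond and C3-C5 drops to a single bond, while C2-C3 rises to a double bond. C9-C7 passes from a triple bond to a double bond. No atom leaves, and the hydrogens on C3, C7 and C9 stay where they are.

New in the product is a six-membered ring closed through O10, with the two alkyne carbons as neighbouring members. C5 is now a ring carbon bearing O6 as its carbonyl oxygen, and the chlorophenyl ring stands on C2, a ring carbon bonded to O10.

Counted from the separated molecules; in this class two molecules meet at the saddle point; all at B3LYP-D3(BJ)/def2-SVP, geometries and harmonic frequencies too, as ideal gases at 298.15 K and 1 atm each. From electronic to Gibbs free energy a barrier adds three changes: zero-point energy, thermal enthalpy, and entropy times minus the temperature. In electronic energy 14.6 kcal/mol, in free energy 26.1 kcal/mol: this reaction's correction comes to +11.5 kcal/mol. The entropy term alone comes to +11.2 kcal/mol: at the saddle point two molecules move as one unit, and free motion has turned into vibration. Four in five of 239 counted reactions of the class show a correction from +11.4 kcal/mol to +13.9 kcal/mol, median +12.7 kcal/mol; here it lies inside that range. For a further reaction of the class: its electronic barrier plus 12.7 kcal/mol, margin 1.3 kcal/mol: enough in at least four of five counted reactions. 14.6 kcal/mol plus 12.7 kcal/mol makes 27.3 kcal/mol; computed: 26.1 kcal/mol; the gap, 1.2 kcal/mol, lies inside the margin. This step's electronic barrier is better taken from ωB97M-V/def2-TZVP, which on the same geometries gives 22.5 kcal/mol.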